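`CC1(C)[C@@H](C#N)[C@@H:2]2[C:6](=O)[O:1][C@H:4]1[CH:8]=[CH:3]2`

C2-C6 and C4-O1 are the two bonds that break in `CC1(C)[C@@H](C#N)[C@@H:2]2[C:6](=O)[O:1][C@H:4]1[CH:8]=[CH:3]2>>O=[C:6]=[O:1].CC1(C)[C@@H](C#N)[CH:2]=[CH:3][CH:8]=[CH:4]1`.

The step drawn here, read from left to right, is a retro-Diels-Alder loss of carbon dioxide from the bicyclic adduct of a 2-pyrone and an alkene.

What is the reactant? The molecule `CC1(C)[C@@H:4]2[CH:8]=[CH:3][C@@H:2]([C:6](=O)[O:1]2)[C@@H]1C#N` is a bicycle with two bridgehead carbons, C2 and C4, joined by three bridges of two atoms each: an ester bridge made of C6 and O1, an alkene bridge made of C3 and C8, and a saturated bridge of two carbons.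

What sits at the reacting atoms? C2 bears a hydrogen and is bonded to the carbon that carries the cyano group. C4 bears a hydrogen and is bonded to the carbon that carries two methyl groups. C6 bears the carbonyl oxygen and is bonded to O1.

What leaves? C6 departs with both its oxygens as carbon dioxide, `O=[C:6]=[O:1]`, and O1-C6 rises to a double bond.

What stays behind? The other product, `CC1(C)[CH:4]=[CH:8][CH:3]=[CH:2][C@@H]1C#N`, is a six-membered carbon ring with two double bonds. C2-C3 and C8-C4 rise to double bonds, C3-C8 drops to a single bond, and C2 and C4 are now alkene carbons with one hydrogen each.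

Barriers from the reactant at its lowest located minimum, in electronic energy, in the gas phase, on geometries optimised at B3LYP-D3(BJ)/def2-SVP.

Between M06-2X/def2-TZVP and ωB97M-V/def2-TZVP this step's barrier moves by -0.5 kcal/mol: from 41.0 kcal/mol to 40.5 kcal/mol. In its class, 244 steps computed alike, the same change comes to -0.5 kcal/mol in the median and to between -0.7 kcal/mol and -0.2 kcal/mol in eight of ten: this step lies inside that span. What carries over to a next step computed alike is the barrier at M06-2X/def2-TZVP plus the class's median, with an allowance of 0.3 kcal/mol, as an estimate of the barrier at ωB97M-V/def2-TZVP: in the class itself that held for eight of ten or more of the steps. Left as it stands, this step's 41.0 kcal/mol at M06-2X/def2-TZVP lies 0.5 kcal/mol from its barrier at ωB97M-V/def2-TZVP; adding the median gives 40.5 kcal/mol and leaves 0.0 kcal/mol: within the allowance. This step is itself among the 244 steps counted.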